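`O=[S:7]1(=O)[CH2:6][CH:2]=[CH:10][CH:9]=[C:5](C(F)(F)F)[CH2:1]1>>O=[S:7]=O.FC(F)(F)[C:5](/[CH:9]=[CH:10]\[CH:2]=[CH2:6])=[CH2:1]`

`CC(C)(C)[C:5]1=[CH:9][CH:10]=[CH:2][CH2:6][S:7](=O)(=O)[CH2:1]1>>CC(C)(C)[C:5](/[CH:9]=[CH:10]\[CH:2]=[CH2:6])=[CH2:1].O=[S:7]=O`

One class holds both reactions shown: taken from left to right as drawn, either one is a cheletropic loss of sulfur dioxide from a 2,7-dihydrothiepine 1,1-dioxide to a hexa-1,3,5-triene whose middle double bond is cis along the chain.

The single change between the two structures is the group on C5: a trifluoromethyl group in the trifluoromethyl member, a tert-butyl group in the tert-butyl member. The left-hand side of each reaction is one molecule, a seven-membered ring of six carbons and one sulfur, and the sulfur carries two oxygens. In ring order the atoms are S7, C6, C2, C10, C9, C5, C1, and C1 closes back onto S7. The right-hand side is two molecules: sulfur dioxide and an open chain of six carbons that carries the group. C6-S7 and C1-S7 are gone there, so the ring is open and S7 stands apart with its oxygens. In the chain, C6-C2, C10-C9 and C5-C1 each rise to a double bond, and C2-C10 and C9-C5 each drop to a single bond. On each side the group sits on C5, an atom of C9-C5 and of C5-C1, and so on an atom whose bonds change. C5 is next to C1, one of the two carbons that lose sulfur. Three carbons, C9, C10 and C2, lie between C5 and C6, the other one.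

Reaction energies are ranked with their signs, the more negative being the lower, and not ranked at 1.0 kcal/mol or less apart; structures are not part of the comparison: reactants and products are those of B3LYP-D3(BJ)/def2-SVP, and so are the harmonic frequencies; one definition serves both members: right-hand side less left-hand side, taken between the separate, relaxed molecules of the two sides; what is compared throughout is the reaction energy at B3LYP-D3(BJ)/def2-SVP in the gas phase; the conditions behind a free energy are an ideal gas at 1 atm for each molecule, and 298.15 K; where one molecule becomes two, vibration is traded for the free motion of a further molecule, and the entropy so gained puts the reaction energy in free energy below the electronic one.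

The trifluoromethyl member's reaction energy in electronic energy amounts to 14.1 kcal/mol, the tert-butyl member's to 17.6 kcal/mol: a difference of 3.5 kcal/mol, and the trifluoromethyl member lies lower.

The reaction energies in free energy are -3.2 kcal/mol (the trifluoromethyl member) and -0.9 kcal/mol (the tert-butyl member): a difference of 2.3 kcal/mol, and the trifluoromethyl member lies lower.

On paper, the tert-butyl member's reaction forwards and the trifluoromethyl member's backwards add up to an exchange, whose energy is the tert-butyl member's reaction energy less the trifluoromethyl member's.

The trifluoromethyl member's reaction energy shifts by -17.3 kcal/mol between electronic energy and free energy; the tert-butyl member's shifts by -18.5 kcal/mol; the difference between the two changes by 1.2 kcal/mol, from +3.5 kcal/mol to +2.3 kcal/mol.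

In this class, where 128 pairs of 92 reactions are counted, the median sizes are 17.9 kcal/mol for the shift of a reaction energy and 0.3 kcal/mol for the change of a difference; in eight pairs out of ten the change stays at 0.7 kcal/mol or less; for the 82 pairs that can be ranked in electronic energy, the ranking in free energy is the same in 75, reversed in none and too close to call in 7; this pair was itself counted.

For a pair of the class that was not counted, carry the difference in electronic energy over unchanged; eight times out of ten the difference in free energy lies within 0.7 kcal/mol of that; in 75 of the 82 ranked pairs the lower member stays the same; the 0.3 kcal/mol of a difference compares with 17.9 kcal/mol for a reaction energy on its own: at least double; agreement between the two settings is counted; the accuracy of the harmonic treatment is a separate matter.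

In this pair the difference changes by 1.2 kcal/mol, outside the rule's 0.7 kcal/mol; the ranking is the same both times: the trifluoromethyl member lies lower in electronic energy and in free energy.

How often such an estimate holds was counted on some computed cases of the class; for further cases it may hold less often.

On the same geometries the more reliable ωB97M-V/def2-TZVP gives electronic reaction energies of +22.8 kcal/mol for the trifluoromethyl member and +23.6 kcal/mol for the tert-butyl member. By those values the two reaction energies are too close to rank. In free energy, by the same corrections as above, they become +5.5 kcal/mol for the trifluoromethyl member and +5.1 kcal/mol for the tert-butyl member, so there the two reaction energies are too close to rank. In free energy each step is therefore uphill, not downhill.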